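In `C1CC[CH:6]=[N+:9]([O-:1])C1.C/[CH:2]=[CH:4]\C(F)(F)F>>C[C@@H:2]1[C@H:6]2CCCC[N:9]2[O:1][C@@H:4]1C(F)(F)F`, the bonds that have to be made are C6-C2 and O1-C4. As drawn, from left to right, this step is a 1,3-dipolar cycloaddition of a nitrone to an alkene. The ring of `[O-:1][N+:9]1=[CH:6]CCCC1` holds six atoms, among them C6 and N9, which are joined by a double bond. N9 bears a formal positive charge and carries O1 outside the ring, with a formal negative charge. In `C/[CH:2]=[CH:4]\C(F)(F)F`, C2 bears the methyl group, C4 bears the trifluoromethyl group, and a double bond joins the two carbons. Two bonds form and none breaks as drawn. C6-N9 drops to a single bond, and C2-C4 drops to a single bond. In the product the formal charges on N9 and O1 are gone, and C2, C4 and C6 are stereocentres.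

At the saddle point the reacting atoms form a ring of five atoms, and its shape is exo. This saddle point and the minima on both sides were optimised at B3LYP-D3(BJ)/def2-SVP, and every other level here is a single point on those geometries. How high is the barrier at each level, and how far does it differ from one level to the next? What reaction energy does each level give?

The setting, unless another is named: electronic energy, B3LYP-D3(BJ)/def2-SVP, the gas phase, with a barrier measured from the separated molecules. The optimised saddle point has a barrier of 7.6 kcal/mol in electronic energy above the separated molecules at B3LYP-D3(BJ)/def2-SVP in the gas phase. A first single point on these structures gives a barrier of 9.5 kcal/mol in electronic energy above the separated molecules at ωB97X-D/def2-SVP//B3LYP-D3(BJ)/def2-SVP in the gas phase. A second one yields a barrier of 15.9 kcal/mol in electronic energy above the separated molecules at ωB97X-D/def2-TZVP//B3LYP-D3(BJ)/def2-SVP in the gas phase. The third single point comes to a barrier of 13.3 kcal/mol in electronic energy above the separated molecules at ωB97M-V/def2-TZVP//B3LYP-D3(BJ)/def2-SVP in the gas phase.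

Now the two ends of the step. The optimised minima carry a reaction energy of -31.1 kcal/mol in electronic energy between the separate, relaxed molecules of the two sides at B3LYP-D3(BJ)/def2-SVP in the gas phase. The first single point on them gives a reaction energy of -38.0 kcal/mol in electronic energy between the separate, relaxed molecules of the two sides at ωB97X-D/def2-SVP//B3LYP-D3(BJ)/def2-SVP in the gas phase. The second yields a reaction energy of -30.0 kcal/mol in electronic energy between the separate, relaxed molecules of the two sides at ωB97X-D/def2-TZVP//B3LYP-D3(BJ)/def2-SVP in the gas phase. The third comes to a reaction energy of -34.5 kcal/mol in electronic energy between the separate, relaxed molecules of the two sides at ωB97M-V/def2-TZVP//B3LYP-D3(BJ)/def2-SVP in the gas phase.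

The shifts of the barrier against the geometry's own level come next, in the same order of levels. For the first single point, with B3LYP-D3(BJ)/def2-SVP as the reference, ωB97X-D/def2-SVP//B3LYP-D3(BJ)/def2-SVP gives a barrier, counted from the separated molecules, that is 1.9 kcal/mol higher, in electronic energy in the gas phase. For the second, with B3LYP-D3(BJ)/def2-SVP as the reference, ωB97X-D/def2-TZVP//B3LYP-D3(BJ)/def2-SVP gives a barrier, counted from the separated molecules, that is 8.3 kcal/mol higher, in electronic energy in the gas phase. For the third, with B3LYP-D3(BJ)/def2-SVP as the reference, ωB97M-V/def2-TZVP//B3LYP-D3(BJ)/def2-SVP gives a barrier, counted from the separated molecules, that is 5.7 kcal/mol higher, in electronic energy in the gas phase.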